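I start with what sits where in `C[SiH:8](C)[C@H:3]1[CH:6]=[CH:7][CH:2]=[C:5]1c1cc(F)cc(F)c1>>C[SiH:8](C)[C@@H:6]1[CH:3]=[C:5](c2cc(F)cc(F)c2)[CH:2]=[CH:7]1`. The ring has five carbons. On the left, C3 is the saturated ring carbon, and it carries the dimethylsilyl group and a hydrogen. C5 is bonded to C3 and carries the difluorophenyl group. C6 is the other ring neighbour of C3. On the right, the dimethylsilyl group stands on C6, and the aryl group is still on C5. So Si8-C3 breaks and Si8-C6 forms. In the ring, C3-C5 rises to a double bond and C7-C2 rises to a double bond. C6-C7 drops to a single bond and C2-C5 drops to a single bond.

The step drawn here, read from left to right, is a [1,5]-sigmatropic shift of a silyl group around a cyclopentadiene ring.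

I take the height of the barrier next. The forecaster reasoned that the long and polarizable silicon-carbon bond would stretch easily. It reasoned that silicon would be content bridging two carbons at the saddle point. The forecaster expected a barrier close to that of the parent silyl shift.

Then I take the direction of the step. The forecaster thought the aryl group would decide the reaction energy. It reasoned that the two large groups would be adjacent in the reactant and apart in the product. It expected the aryl group on an internal diene carbon to lie more nearly coplanar with the ring. The forecaster concluded that the step should run mildly downhill.

Now I need an energy. Energies are given in electronic energy at ωB97M-V/def2-TZVP//B3LYP-D3(BJ)/def2-SVP in the gas phase, unless something else is named, and a barrier is counted from the reactant at its lowest located minimum. How high is the climb? The calculation gives a barrier of 13.6 kcal/mol in electronic energy above the reactant at its lowest located minimum at ωB97M-V/def2-TZVP//B3LYP-D3(BJ)/def2-SVP in the gas phase. The blind forecast of 16.0 kcal/mol for the barrier in electronic energy above the reactant at its lowest located minimum at ωB97M-V/def2-TZVP//B3LYP-D3(BJ)/def2-SVP in the gas phase came out 2.4 kcal/mol too high.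

I commit to that number and turn to the method. The barrier in electronic energy above the reactant at its lowest located minimum in the gas phase, always with the saddle point and the minima on both sides as optimised at B3LYP-D3(BJ)/def2-SVP, comes to 15.6 kcal/mol at B3LYP-D3(BJ)/def2-SVP, 12.5 kcal/mol at PBE0-D3(BJ)/def2-TZVP, 15.9 kcal/mol at ωB97X-D/6-311+G(d,p) and 13.6 kcal/mol at ωB97M-V/def2-TZVP. I take two of these against the level of the geometries. Going from B3LYP-D3(BJ)/def2-SVP to PBE0-D3(BJ)/def2-TZVP//B3LYP-D3(BJ)/def2-SVP, in electronic energy in the gas phase, lowers the barrier, counted from the reactant at its lowest located minimum, by 3.1 kcal/mol. Going from B3LYP-D3(BJ)/def2-SVP to ωB97X-D/6-311+G(d,p)//B3LYP-D3(BJ)/def2-SVP, in electronic energy in the gas phase, moves the barrier, counted from the reactant at its lowest located minimum, by 0.3 kcal/mol, which counts as about the same.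

Last comes the surrounding medium. Going from the gas phase to a conductor-like polarizable continuum model of acetonitrile at B3LYP-D3(BJ)/def2-SVP, in electronic energy, lowers the barrier, counted from the reactant at its lowest located minimum, by 1.2 kcal/mol. Next, going from the gas phase to the SMD (solvation model based on density) continuum model of acetonitrile at B3LYP-D3(BJ)/def2-SVP, in electronic energy, lowers the barrier, counted from the reactant at its lowest located minimum, by 1.4 kcal/mol. For the other solvent, going from the gas phase to a conductor-like polarizable continuum model of toluene at B3LYP-D3(BJ)/def2-SVP, in electronic energy, moves the barrier, counted from the reactant at its lowest located minimum, by 0.6 kcal/mol, which counts as about the same. And finally, going from the gas phase to the SMD (solvation model based on density) continuum model of toluene at B3LYP-D3(BJ)/def2-SVP, in electronic energy, moves the barrier, counted from the reactant at its lowest located minimum, by 0.7 kcal/mol, which counts as about the same.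

Where does the step lead? The step has a reaction energy in electronic energy between the minima at the two ends of the path at ωB97M-V/def2-TZVP//B3LYP-D3(BJ)/def2-SVP in the gas phase that comes to 1.0 kcal/mol. It also shows a reaction energy in electronic energy between the minima at the two ends of the path at B3LYP-D3(BJ)/def2-SVP in the gas phase that comes to 1.9 kcal/mol. The two sides show a reaction energy in electronic energy between the separate, relaxed molecules of the two sides at ωB97M-V/def2-TZVP//B3LYP-D3(BJ)/def2-SVP in the gas phase that comes to 1.1 kcal/mol. The blind forecast of -2.0 kcal/mol for the reaction energy in electronic energy between the separate, relaxed molecules of the two sides at ωB97M-V/def2-TZVP//B3LYP-D3(BJ)/def2-SVP in the gas phase came out 3.1 kcal/mol too low.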